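Stand with me at the reactant end of the path, where every bond is still as drawn. You have two molecules: `[CH2:1]=[N+:3]=[N-:6]`, with a methylene end C1, a central N3 that bears the positive formal charge and a terminal N6 that bears the negative one; and `CS(=O)(=O)[C:2](C)=[CH2:7]`, whose C2 carries a methyl group and the methylsulfonyl group, while C7 is a plain methylene end.

Now look at the product, `CS(=O)(=O)[C@:2]1(C)[N:6]=[N:3][CH2:1][CH2:7]1`. What has to happen? C1-C7 forms and N6-C2 forms. That closes a ring of C1, N3, N6, C2 and C7, and you can count its members in the drawing yourself. Inside that ring C1-N3 drops to a single bond and C7-C2 drops to a single bond. C2 ends up with four different neighbours, so it is a stereocentre in the product.

That leaves you with questions which the drawings cannot settle. Where on the path does the transition state lie? How high is it? How long are the two new bonds there, and does the path have an intermediate stop?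

Two conventions, and then we walk. For every bond order you will hear, the charges are IAO charges and the bond orders are of Wiberg's kind, in the IAO basis. For the energies, unless something else is named, an energy here is an electronic energy at B3LYP-D3(BJ)/def2-SVP in the gas phase, and a barrier is counted from the complex of the two partners.

Start near the beginning of the stretch and look at the two gaps that must close, from C1 across to C7 and from N6 across to C2. In the calculation, 3% into the stretch of the path in which the bonds change, the electronic energy at B3LYP-D3(BJ)/def2-SVP in the gas phase stands at 8.1 kcal/mol above the complex of the two partners; C1-C7 is 2.67 Å long (bond order 0.07), N6-C2 is 2.72 Å long (0.04).

What do you look at next? Keep your eyes on the same two gaps and on the energy, and go on to the top of the profile. Where is that top? The computed path says that the transition state lies at 35% of the stretch of the path in which the bonds change. At this place the reacting atoms form a ring of five atoms, and 35% into the stretch of the path in which the bonds change, the electronic energy at B3LYP-D3(BJ)/def2-SVP in the gas phase stands at 15.3 kcal/mol above the complex of the two partners; C1-C7 is 2.20 Å long (bond order 0.37), N6-C2 is 2.42 Å long (0.23). How does that position count on the scale of bond change? Here judged by how far the bond changes have come, the transition state is early.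

You asked about each new bond on its own scale, so take them one at a time. For the carbon-carbon bond, C1-C7 reaches half of its change at 43% of the stretch of the path in which the bonds change. For the nitrogen-carbon bond, N6-C2 reaches half of its change at 56% of that stretch.

Is there a stop on the way to the ring? As for the profile, the path runs in one stage.

Now the height, which is what you will want to carry away. The optimised saddle point corresponds to a barrier of 15.3 kcal/mol in electronic energy above the complex of the two partners at B3LYP-D3(BJ)/def2-SVP in the gas phase. On the same geometries a second functional yields a barrier of 17.1 kcal/mol in electronic energy above the complex of the two partners at ωB97M-V/def2-TZVP//B3LYP-D3(BJ)/def2-SVP in the gas phase.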